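Student: When a barrier is quoted for the step `C/[C:9](O)=[C:5](\[C:3](N)=O)[NH2:6]>>C[C:9](O)([C:3](N)=O)[C-:5]=[NH2+:6]`, how much does the number depend on the level that was used?

Tutor: Let us begin with the reactant `C/[C:9](O)=[C:5](\[C:3](N)=O)[NH2:6]` as it is drawn. C9 and C5 are joined by a double bond. C9 carries a methyl group and a hydroxyl group. C5 carries the amino nitrogen N6 and the carbon C3, which belongs to a primary amide group. Now the product `C[C:9](O)([C:3](N)=O)[C-:5]=[NH2+:6]`. There the amide carbon C3 sits on C9, and C5 is left with two neighbours, C9 and N6, and a formal negative charge, while N6 is drawn with a formal positive charge. So the amide group moves from one carbon to the next one: C3-C9 forms and C3-C5 breaks. In the drawing, C5-C9 drops to a single bond and C5-N6 rises to a double bond. At the saddle point the reacting atoms C3, C5 and C9 form a ring of three atoms.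

The saddle point and the minima on both sides of it were optimised at B3LYP-D3(BJ)/def2-SVP; the other levels are single points on those geometries. Two questions are open. How high is the climb at each level? And how does the number move when the level changes?

One convention comes ahead of the energies: unless something else is named, an energy here is an electronic energy at B3LYP-D3(BJ)/def2-SVP in the gas phase, and a barrier is counted from the minimum at the reactant end of the path.

For the migration of the amide group, on the geometries optimised at B3LYP-D3(BJ)/def2-SVP, the saddle point's and those of the minima on both sides, the barrier in electronic energy above the minimum at the reactant end of the path in the gas phase comes to 61.0 kcal/mol at B3LYP-D3(BJ)/def2-SVP, 61.3 kcal/mol at B3LYP/def2-SVP and 59.9 kcal/mol at M06-2X/def2-TZVP.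

The reaction energies deserve a paragraph of their own. At the level of the geometries the calculation gives a reaction energy in electronic energy between the minima at the two ends of the path at B3LYP-D3(BJ)/def2-SVP in the gas phase that comes to 38.5 kcal/mol. The next level yields a reaction energy in electronic energy between the minima at the two ends of the path at B3LYP/def2-SVP//B3LYP-D3(BJ)/def2-SVP in the gas phase that comes to 39.0 kcal/mol. The third yields a reaction energy in electronic energy between the minima at the two ends of the path at M06-2X/def2-TZVP//B3LYP-D3(BJ)/def2-SVP in the gas phase that comes to 36.4 kcal/mol.

Now your actual question, the shifts of the barrier, in the same order of levels. According to the calculation, in electronic energy in the gas phase, the change from B3LYP-D3(BJ)/def2-SVP to B3LYP/def2-SVP//B3LYP-D3(BJ)/def2-SVP moves the barrier, counted from the minimum at the reactant end of the path, by 0.3 kcal/mol, which counts as about the same. For the remaining level, in electronic energy in the gas phase, the change from B3LYP-D3(BJ)/def2-SVP to M06-2X/def2-TZVP//B3LYP-D3(BJ)/def2-SVP lowers the barrier, counted from the minimum at the reactant end of the path, by 1.1 kcal/mol.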